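How does the allyl group on boron in this adduct end up on the imine carbon, and what happens to the bonds on the way?

Let us begin at the reactant end of the path, with the reaction as drawn: `C[C:6](=[CH2:5])[CH2:9][B-:7](F)(F)[N+:4](C)=[CH2:2]>>C[C:6]([CH2:5][CH2:2][N:4](C)[B:7](F)F)=[CH2:9]`. The reactant is `C[C:6](=[CH2:5])[CH2:9][B-:7](F)(F)[N+:4](C)=[CH2:2]`. Boron B7 carries two fluorines, the methylene carbon C9 and the nitrogen N4, and it bears the formal negative charge. N4 bears the formal positive charge; it carries a methyl group and a double bond to the methylene carbon C2. C9 is joined to C6, and C6 carries a methyl group and a double bond to the methylene end C5. The step drawn here, read from left to right, is a transfer of the allyl group from boron to the imine carbon within the adduct of an allylborane with an imine, over a ring of six, giving an aminoborane.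

Now compare the two sides of the drawing. In the product `C[C:6]([CH2:5][CH2:2][N:4](C)[B:7](F)F)=[CH2:9]`, C5 is bonded to C2, and C9 has parted from B7. So C5-C2 forms and C9-B7 breaks. C6-C9 rises to a double bond, C5-C6 drops to a single bond, and N4-C2 drops to a single bond. Walk round the atoms C5, C2, N4, B7, C9 and C6 and you are back at C5, so these six make up the ring. In the calculation these atoms lie in a chair at the transition state.

To follow these bonds along the path we need two conventions. Here the level is B3LYP-D3(BJ)/def2-SVP in the gas phase, energies are told in electronic energy and a barrier is measured from the minimum at the reactant end of the path, save where something else is named. Bond orders are Wiberg bond orders in the IAO basis and charges are IAO charges.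

Keep your eye on C5-C2 and C9-B7 as we go along the path. Once 25% of the stretch of the path in which the bonds change lies behind, the electronic energy at B3LYP-D3(BJ)/def2-SVP in the gas phase has come to 3.3 kcal/mol above the minimum at the reactant end of the path; C5-C2 measures 2.29 Å (bond order 0.27), C9-B7 measures 1.71 Å (0.73).

Where does the transition state lie? 37% of the stretch of the path in which the bonds change lies before the transition state. How high is it? Here the calculation gives a 4.0 kcal/mol barrier in electronic energy above the minimum at the reactant end of the path at B3LYP-D3(BJ)/def2-SVP in the gas phase. Beside it stands a 6.9 kcal/mol barrier in electronic energy above the minimum at the reactant end of the path at ωB97M-V/def2-TZVP//B3LYP-D3(BJ)/def2-SVP in the gas phase. How far have C5-C2 and C9-B7 come by then? The two forming and breaking bonds have made 33% of their change in bond order at the transition state, on average: by that measure (under 40% early, over 60% late) it is early; where it lies on the way, in per cent of the stretch, is another measure. Do these two bonds change together, or one after the other? Along the path C5-C2 changes before C9-B7. Along the path the bonds change in one stage.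

Look again at C5-C2 and C9-B7, now on the descent from the saddle point. Once 49% of the stretch of the path in which the bonds change lies behind, the electronic energy at B3LYP-D3(BJ)/def2-SVP in the gas phase has come to 2.1 kcal/mol above the minimum at the reactant end of the path; C5-C2 measures 1.91 Å (bond order 0.64), C9-B7 measures 1.85 Å (0.52). From the point at 49% of that stretch the energy has 25.6 kcal/mol yet to fall to the minimum at the product end of the path. For the whole step the calculation gives a -23.5 kcal/mol reaction energy in electronic energy between the minima at the two ends of the path at B3LYP-D3(BJ)/def2-SVP in the gas phase.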